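A forecaster working blind could see the structures, the bonds that change, the level and the medium, and could see no number of the calculation. The reaction as drawn is `C[CH:3]=[C:7]=O.CC(C)[C:8](C)=[C:1]=O>>CC(C)[C@:8]1(C)[C:7](=O)[C@@H:3](C)[C:1]1=O`. As drawn, from left to right, this step is a [2+2] cycloaddition of two ketenes to a cyclobutane-1,3-dione. Partner A is `C[CH:3]=[C:7]=O`, which bears C3 and C7, and partner B is `C[C:8](=[C:1]=O)C(C)C`, which bears C1 and C8. C3 carries a methyl group and one hydrogen, while C8 carries a methyl group and an isopropyl group. C7 and C1 are the central ketene carbons, each double-bonded to oxygen. As drawn, C3-C1 and C7-C8 form, and C3-C7 and C8-C1 each drop to a single bond. The drawn product is a four-membered ring with two carbonyl groups on opposite corners.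

The forecaster reasoned that the ring closure would not form both bonds evenly. It reasoned that the terminal carbon of a ketene would be the electron-rich end and the central carbon the electron-poor end. The forecaster pictured the start as a nucleophilic approach of one terminal carbon to the central carbon of the other ketene, with the second bond trailing. The forecaster thought that the two alkyl groups on C8 would push electron density onto it and make it the stronger nucleophile. The forecaster judged C7 to be the more exposed and more electrophilic central carbon. The opposite pairing would join a weaker nucleophile, C3, to a central carbon, C1, enriched by two alkyl groups. The forecaster judged that the isopropyl group on C8 would add only a small cost to the approach of C8 to C7. From this the forecaster expected C7-C8 to be the advanced bond of the two and C3-C1 to stay long. The forecaster expected the free-energy cost above the complex to stem from loss of entropy and from the distortion of both partners. The forecaster concluded that the transition state would be central, with one bond largely formed and the other only beginning.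

The step comes with a single imaginary frequency of 182i cm-1. The path has a single stage. The optimised structure has C3-C1 at 1.64 Å at the transition state. The forecast of 2.55 Å for C3-C1 was 0.91 Å too long. The other new bond appears as C7-C8 at 2.69 Å. The forecast of 1.95 Å for C7-C8 was 0.74 Å too short. The ring then closes with C3-C1 at 1.54 Å at the product end of the path and C7-C8 at 1.55 Å.

How far have the bonds come? The bond orders are of Wiberg's kind, in the IAO basis and the charges are IAO charges, at B3LYP-D3(BJ)/def2-SVP. The two new bonds carry a bond order of 0.74 for C3-C1 at the transition state and a bond order of 0.15 for C7-C8. The two double bonds of the ketenes carry a bond order of 1.19 for C3-C7 and a bond order of 1.42 for C8-C1. C3-C1 stands at 79% of its change in bond order, and C7-C8 stands at 15% of its change in bond order. Along the path C7-C8 lags behind C3-C1. The two forming bonds have made 47% of their change in bond order on average at the transition state, with a synchronicity of 0.32 at the transition state. The blind forecast that the transition state would be central holds: the transition state is central.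

In the charge balance, partner A has given up 0.40 e of charge at the transition state, and partner B has taken up 0.40 e of charge at the transition state. For the frontier orbitals, the gap from the HOMO of partner A to the LUMO of partner B at B3LYP-D3(BJ)/def2-SVP, 5.5 eV, is larger than the gap from the HOMO of partner B to the LUMO of partner A at B3LYP-D3(BJ)/def2-SVP, 4.9 eV.

Now the energetics. Unless something else is named, an energy here is a free energy (harmonic, 1 M) at M06-2X/def2-TZVP on geometries from B3LYP-D3(BJ)/def2-SVP in the gas phase, and a barrier is counted from the complex of the two partners. Over the step as a whole, the balance is a reaction energy of -18.7 kcal/mol in free energy (harmonic, 1 M) between the minima at the two ends of the path at M06-2X/def2-TZVP//B3LYP-D3(BJ)/def2-SVP in the gas phase. Reshaping the two molecules has its price: the electronic distortion energy of partner B at B3LYP-D3(BJ)/def2-SVP in the gas phase, 36.6 kcal/mol, is larger than that of partner A, 13.8 kcal/mol. Against this stands an electronic interaction energy of -32.8 kcal/mol between the two distorted partners at the transition state at B3LYP-D3(BJ)/def2-SVP in the gas phase. The 13.8 kcal/mol of electronic energy to distort partner A, the 36.6 kcal/mol of electronic energy to distort partner B and the electronic interaction energy of -32.8 kcal/mol between them add up to the barrier of 17.6 kcal/mol in electronic energy above the separated molecules at B3LYP-D3(BJ)/def2-SVP in the gas phase. The climb from the complex comes out as a barrier in free energy (harmonic, 1 M) above the complex of the two partners at M06-2X/def2-TZVP//B3LYP-D3(BJ)/def2-SVP in the gas phase that comes to 30.3 kcal/mol. The blind forecast of 25.0 kcal/mol for the barrier in free energy (harmonic, 1 M) above the complex of the two partners at M06-2X/def2-TZVP//B3LYP-D3(BJ)/def2-SVP in the gas phase was 5.3 kcal/mol too low.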